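Start with the groups on and next to the reacting atoms, and read them off the reaction as drawn: `CC(=O)[N-:1][N+:5](C)=[CH2:8].CNC(=O)[CH:9]=[CH2:4]>>CNC(=O)[C@@H:9]1[N:1](C(C)=O)[N:5](C)[CH2:8][CH2:4]1`. The step drawn here, read from left to right, is a 1,3-dipolar cycloaddition of an azomethine imine to an alkene.

What are the two molecules? The left one, `CC(=O)[N-:1][N+:5](C)=[CH2:8]`, is a chain of C8, N5 and N1, with a double bond between C8 and N5 and a single bond between N5 and N1. N5 carries a formal plus charge and a methyl group; N1, next to it, carries a formal minus charge and an acetyl group; C8 is a methylene end with two hydrogens. The molecule as a whole is neutral. The partner, `CNC(=O)[CH:9]=[CH2:4]`, is the methylamide of acrylic acid. Its double bond joins C9 to C4. Which end bears the amide group? C9 does: it holds one hydrogen and the carbonyl carbon of the amide, whose nitrogen carries a methyl group and a hydrogen. C4 is a methylene end with two hydrogens.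

Which atoms meet? Two bonds form: C8-C4 forms between the two methylene ends, and N1-C9 forms between the acetyl-bearing nitrogen and the amide-bearing carbon. C8-N5 drops to a single bond, and C4-C9 drops to a single bond. The transition state of this step is exo, and in it the amide carbonyl group on C9 lies s-trans to the C4-C9 double bond.

What is new in the product, `CNC(=O)[C@H:9]1[CH2:4][CH2:8][N:5](C)[N:1]1C(C)=O`? A five-membered ring runs N1, N5, C8, C4, C9 and back to N1, with its two nitrogens side by side. No formal charge remains on N1 or N5; N1 bears the acetyl group, N5 the methyl group, and C9, a stereocentre, the amide group and one hydrogen.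

The geometries come from B3LYP-D3(BJ)/def2-SVP; the barriers, electronic energies in the gas phase, count from the separated molecules. +4.5 kcal/mol: by so much this step's barrier moves from B3LYP-D3(BJ)/def2-SVP, 2.7 kcal/mol, to B3LYP-D3(BJ)/def2-TZVP, 7.2 kcal/mol. Of its class 95 steps are computed alike: for them that move has a median of +4.2 kcal/mol, and eight of ten lie between +3.5 kcal/mol and +5.0 kcal/mol: this step lies inside that span. Add the class's median to a barrier at B3LYP-D3(BJ)/def2-SVP: in eight of ten or more of these steps the sum lay within 0.8 kcal/mol of the barrier at B3LYP-D3(BJ)/def2-TZVP; on a next step of the class allow for as much. This step's own sum, 6.9 kcal/mol, misses its barrier at B3LYP-D3(BJ)/def2-TZVP by 0.3 kcal/mol: within the allowance; without the median added the miss is 4.5 kcal/mol; this step is itself among the 95 steps counted.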